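The case is read from the reaction as drawn, `C[c:4]1[n:6][n:5][cH:2][n:10][n:3]1.C[Si](C)(C)O[CH:11]=[CH2:7]>>C[Si](C)(C)O[C@@H:11]1[C@:4]2(C)[N:6]=[N:5][C@@H:2]([N:10]=[N:3]2)[CH2:7]1`. The ring `C[c:4]1[n:6][n:5][cH:2][n:10][n:3]1` carries a methyl group on C4 and a hydrogen on C2, and these two ring carbons are the ones that take up the alkene. The alkene `[CH2:7]=[CH:11]O[Si](C)(C)C` bears its trimethylsiloxy group on C11, and C7 is a plain methylene end. In the comparison member, `[CH2:11]=[CH2:7]`, a hydrogen stands on C11 in place of that group, and the ring is unchanged. The one change thus sits directly on an atom that gains a bond: C4-C11 forms, and C2-C7 forms in the same step. N3-N10 and N6-N5 are drawn as double bonds in the product, and C7-C11 drops from a double to a single bond.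

The forecaster reasoned that the barrier would be governed by how readily the alkene could pass electron density into the ring. It pictured the hydrogen member as a reference that lacks any donor group. The forecaster reasoned that the oxygen lone pair would concentrate density on C7, the carbon that meets C2. It expected the oxygen to support partial positive character at C11. The forecaster concluded that the trimethylsiloxy member would have the lower barrier by a clear gap.

Barriers are counted from the separated molecules; unless something else is named they are given in electronic energy, in the gas phase, at ωB97M-V/def2-TZVP//B3LYP-D3(BJ)/def2-SVP. The blind forecast that the trimethylsiloxy member would have the lower barrier does not hold: the barrier in electronic energy above the separated molecules at ωB97M-V/def2-TZVP//B3LYP-D3(BJ)/def2-SVP in the gas phase for the trimethylsiloxy member, 13.5 kcal/mol, is higher than that for the hydrogen member, 12.3 kcal/mol. On the size of the gap, the blind forecast of 5.0 kcal/mol for the gap by which the trimethylsiloxy member would lie below the other, both barriers taken in electronic energy above the separated molecules at ωB97M-V/def2-TZVP//B3LYP-D3(BJ)/def2-SVP in the gas phase, came out 6.2 kcal/mol too large. In the calculation, the barrier in electronic energy above the separated molecules at ωB97M-V/def2-TZVP//B3LYP-D3(BJ)/def2-SVP in the gas phase of the trimethylsiloxy member lies 1.2 kcal/mol above that of the hydrogen member.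

The two transition states come next. The charges are IAO charges and the bond orders are of Wiberg's kind, in the IAO basis, at B3LYP-D3(BJ)/def2-SVP. The transition state is early in both members, and the two members are about the same in the mean share of their change in bond order that the two forming bonds have made and the charge on C2, all at the transition state. Within each member, the two forming bonds can be set against each other. C2-C7 and C4-C11 are about equally far along at the transition state of the hydrogen member, whereas at the transition state of the trimethylsiloxy member, C2-C7 is further along than C4-C11. As one figure for the two bonds, the synchronicity at the transition state of the trimethylsiloxy member, 0.66, is smaller than that at the transition state of the hydrogen member, 0.97.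

The charges begin at the atom that carries the change. At C11, the charge on C11 at the transition state of the trimethylsiloxy member, 0.13 e, is more positive than that at the transition state of the hydrogen member, -0.26 e. Across the forming C4-C11 bond, at the ring carbon with the methyl group, the charge on C4 at the transition state of the hydrogen member, 0.20 e, is more positive than that at the transition state of the trimethylsiloxy member, 0.15 e.

Each member ends in a bridged product, `C[Si](C)(C)O[C@H]1C[C@H]2N=N[C@]1(C)N=N2` and `C[C@]12CC[C@H](N=N1)N=N2`, and the reaction energy in electronic energy between the separate, relaxed molecules of the two sides at ωB97M-V/def2-TZVP//B3LYP-D3(BJ)/def2-SVP in the gas phase for the hydrogen member, -27.8 kcal/mol, is lower than that for the trimethylsiloxy member, -22.5 kcal/mol. One further comparison of the barriers belongs here: the barrier in electronic energy above the separated molecules at B3LYP-D3(BJ)/def2-SVP in the gas phase for the trimethylsiloxy member, 5.2 kcal/mol, is lower than that for the hydrogen member, 8.6 kcal/mol.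

That leaves the methylene end of the alkene. At C7, the alkene's atom in C2-C7, the charge on C7 at the transition state of the trimethylsiloxy member, -0.33 e, is more negative than that at the transition state of the hydrogen member, -0.25 e. Does the charge on C7 go along with the barrier here?

In this pair the lower barrier in electronic energy above the separated molecules at ωB97M-V/def2-TZVP//B3LYP-D3(BJ)/def2-SVP in the gas phase goes with the less negative charge on C7 at the transition state.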